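`CC[S@:4](=O)c1ccoc1.C1CC1[C:6](=[O:5])[O:9][OH:1]`

The sulfur S4 of `CC[S@:4](=O)c1ccoc1` carries, as drawn, an ethyl group, one oxygen atom and a five-membered furan ring bonded through a ring carbon. In the second reactant, `C1CC1[C:6](=[O:5])[O:9][OH:1]`, C6 bears a three-membered carbon ring, the doubly bonded O5 and the singly bonded O9; O9 is joined to O1, and O1 carries H1. The reaction as drawn is `CC[S@:4](=O)c1ccoc1.C1CC1[C:6](=[O:5])[O:9][OH:1]>>CC[S:4](=O)(c1ccoc1)=[O:1].C1CC1[C:6]([OH:5])=[O:9]`. Comparing the two sides, S4-O1 and H1-O5 form, while O1-H1 and O1-O9 break. C6-O5 drops to a single bond and O9-C6 rises to a double bond. On the right, S4 therefore bears two oxygen atoms beside the ethyl group and the ring, and the carboxyl group around C6 holds O9 and O5, with the former H1 on O5.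

The step drawn here, read from left to right, is an oxidation of a sulfoxide to a sulfone by a peracid. The barrier is computed for the neutral sulfoxide and the neutral peracid in the gas phase, so it gives no rate, and this step alone does not show how a sulfoxide compares with its sulfide.

Two questions are open. How high does the saddle point between these structures lie, and what number does each further level assign to it? The saddle point and the minima on both sides were optimised at B3LYP-D3(BJ)/def2-SVP in the gas phase, and each further level is a single point on those structures. The energies that come next use the setting, unless another is named: electronic energy, B3LYP-D3(BJ)/def2-SVP, the gas phase, with a barrier measured from the separated molecules. The level of the optimisation yields a barrier that comes to 5.0 kcal/mol in electronic energy above the separated molecules at B3LYP-D3(BJ)/def2-SVP in the gas phase. For the whole step, it yields a -53.3 kcal/mol reaction energy in electronic energy between the separate, relaxed molecules of the two sides at B3LYP-D3(BJ)/def2-SVP in the gas phase.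

The first single point shares its basis set with the optimisation and gives a barrier that comes to 9.4 kcal/mol in electronic energy above the separated molecules at B3LYP/def2-SVP//B3LYP-D3(BJ)/def2-SVP in the gas phase. The same single point returns a -52.3 kcal/mol reaction energy in electronic energy between the separate, relaxed molecules of the two sides at B3LYP/def2-SVP//B3LYP-D3(BJ)/def2-SVP in the gas phase. For this pair of levels, going from B3LYP-D3(BJ)/def2-SVP to B3LYP/def2-SVP//B3LYP-D3(BJ)/def2-SVP, in electronic energy in the gas phase, raises the barrier, counted from the separated molecules, by 4.4 kcal/mol.

What happens with another functional and another basis set at once? The next level gives a barrier that comes to 15.2 kcal/mol in electronic energy above the separated molecules at ωB97X-D/6-311+G(d,p)//B3LYP-D3(BJ)/def2-SVP in the gas phase. Its value for the whole step is a -58.3 kcal/mol reaction energy in electronic energy between the separate, relaxed molecules of the two sides at ωB97X-D/6-311+G(d,p)//B3LYP-D3(BJ)/def2-SVP in the gas phase. Here, going from B3LYP-D3(BJ)/def2-SVP to ωB97X-D/6-311+G(d,p)//B3LYP-D3(BJ)/def2-SVP, in electronic energy in the gas phase, raises the barrier, counted from the separated molecules, by 10.2 kcal/mol.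

The last level keeps that functional and takes a different basis set, which gives a barrier that comes to 16.9 kcal/mol in electronic energy above the separated molecules at ωB97X-D/def2-TZVP//B3LYP-D3(BJ)/def2-SVP in the gas phase. On the same structures it returns a -72.6 kcal/mol reaction energy in electronic energy between the separate, relaxed molecules of the two sides at ωB97X-D/def2-TZVP//B3LYP-D3(BJ)/def2-SVP in the gas phase. For this final pair, going from B3LYP-D3(BJ)/def2-SVP to ωB97X-D/def2-TZVP//B3LYP-D3(BJ)/def2-SVP, in electronic energy in the gas phase, raises the barrier, counted from the separated molecules, by 11.9 kcal/mol.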